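On seeing `[H]/N=[N:3]/[CH:7]=[CH2:6]` beside `C=C[C:2](=O)[NH2:9]`, the forecaster thought of a ring of reacting atoms in which the two molecules trade groups. The drawn structures say what has to change. N3 gives up C7 and takes C2. N9 gives up C2 and takes H6 from C6. The products are `[CH:6]#[CH:7]`, `[H]/N=[N:3]\[C:2](=O)C=C` and `[NH3:9]`.

How high should such a step stand? The forecaster judged that the groups mostly work against it. It reasoned that the amide nitrogen is a poor leaving group, that the vinylic hydrogen on C6 is hard to remove, and that the diazene nitrogen is a weak nucleophile. It thought that the vinyl group on the carbonyl carbon would give no real help. A demanding barrier was therefore expected.

Where between the two sides should the saddle point lie? The forecaster argued that the triple bond and the ammonia among the products are strong gains, so it expected the two sides to be close in energy. It inferred that the transition state would therefore be central in bonding terms.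

What of the two bonds at N3? The forecaster expected the new bond to the carbonyl carbon to be partly made at a long distance. It expected the bond from C7 to N3 to be stretched but to keep a good part of its strength, because it thought that this bond would loosen only once C2 had begun to bond to N3.

The energies are electronic energies at B3LYP-D3/TZVP in the gas phase, each side as the set optimised it, each molecule on its own: the energies and the saddle point come from the RGD1 data set, which assigned the saddle point to this reaction with a trained classifier and reports no path followed from it at a DFT level. Ours are the bond orders (Wiberg, IAO basis) and the IAO charges, at B3LYP-D3(BJ)/def2-SVP on the set's geometries.

What has to be known before anything else is the geometry at N3. The optimised saddle point, whose reacting atoms form a ring of six, has C2-N3 at 1.64 Å at the transition state. The forecast of 1.95 Å for C2-N3 is 0.31 Å longer than the calculated value. The other bond of the same nitrogen comes next, and the structure shows C7-N3 at 1.98 Å. On this distance, the forecast of 1.90 Å for C7-N3 is 0.08 Å shorter than the calculated value and counts as a hit.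

A length alone does not say how much bond is there. For that the bond orders are needed: the analysis assigns a bond order of 0.69 for C2-N3 and a bond order of 0.40 for C7-N3. What about the hydrogen between C6 and N9? The same picture holds N9-H6 at 1.07 Å and C6-H6 at 1.85 Å. The amide bond C2-N9 remains to be asked about, and here the bond order of C2-N9 at the transition state, 0.64, is larger than that of C7-N3, 0.40.

How far has each bond come, as a share of its own change? For the two forming bonds, N9-H6 stands at 78% of its change in bond order at the transition state, and C2-N3 stands at 74% of its change in bond order. Among the breaking ones, C6-H6 stands at 84% of its change in bond order, and C7-N3 stands at 64% of its change in bond order. For the amide bond, C2-N9 stands at 47% of its change in bond order. Over the set, the several forming and breaking bonds have made 69% of their change in bond order on average. As to the place of the saddle point between the two sides, the blind forecast that the transition state would be central does not hold: the transition state is late.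

Now the energies. How do the two sides compare? The calculation finds a 49.0 kcal/mol reaction energy. At this level, with each molecule on its own, the step is more uphill than in the forecast, which put the two sides close in energy. For the way back there is a reverse barrier of 24.8 kcal/mol above the separate products. The forward climb comes out as a barrier of 73.8 kcal/mol above the separate reactants. The blind forecast of 55.0 kcal/mol for the barrier lies 18.8 kcal/mol under the calculated value.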